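Looking at `CC(=O)O` and `N=C(N)N`, the forecaster thought at once of a ring of four reacting atoms. The forecaster reasoned that two single bonds would have to be remade at once in that small ring. It reasoned that such an arrangement should give poor orbital overlap, so the barrier was expected to be very high. The forecaster judged that the neighbouring amino groups and the methyl group would do little to help. The forecaster also argued that the product should be poorer in energy than the reactants, since a weak nitrogen-oxygen bond would replace a strong carbon-oxygen bond. From an energy-costly step the forecaster inferred that the transition state would be late. It reasoned that the new carbon-carbon bond should then be largely made and that the old carbon-oxygen bond should be well stretched.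

What the drawn structures say is plain enough. The whole change is `C[C:8](=O)[OH:3].N[C:6](N)=[NH:4]>>C[C:8](=O)[C:6](N)(N)[NH:4][OH:3]`. In the reactants C8 carries the hydroxyl oxygen O3, and C6 is doubly bonded to N4. In the product, `C[C:8](=O)[C:6](N)(N)[NH:4][OH:3]`, C8 sits on C6 and the hydroxyl group sits on N4. So C8-C6 forms, O3-N4 forms, and C8-O3 breaks. C6-N4 drops to a single bond. The four atoms C8, O3, N4 and C6 make up the ring at the saddle point.

Geometry comes next. At the saddle point the calculation gives 1.87 Å for C8-C6 and 1.93 Å for O3-N4 and 1.82 Å for C8-O3 at the transition state. To judge how much bonding these distances carry, one convention is needed: by bond order is meant the Wiberg bond order in the IAO basis, by charge the IAO charge, at B3LYP-D3(BJ)/def2-SVP on the data set's geometries. The calculation then gives a bond order of 0.51 for C8-C6 at the transition state, a bond order of 0.48 for O3-N4 and a bond order of 0.48 for C8-O3. For the former double bond it gives a bond order of 1.25 for C6-N4. On how much of each change is made: C8-C6 has made 57% of its change in bond order, and C8-O3 has made 56% of its change in bond order. For the nitrogen-oxygen bond, O3-N4 has made 49% of its change in bond order. Over the ring as a whole, on average the three forming and breaking bonds stand at 54% of their change in bond order, and the calculation gives a synchronicity of 0.95 at the transition state.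

Now the question of height. For all the energies, the level is B3LYP-D3/TZVP in the gas phase and the energies are given in electronic energy, unless something else is named; a barrier is counted from the separate reactants, each as the data set optimised it on its own. The RGD1 data set gives the energies, at B3LYP-D3/TZVP; ours, on the set's geometries, are the bond orders and charges, at B3LYP-D3(BJ)/def2-SVP; the set assigned the saddle point to this reaction with a trained classifier, and it reports no path followed from it at a DFT level. For the forward direction the calculation gives a barrier in electronic energy at B3LYP-D3/TZVP in the gas phase (above the separate reactants, each as the data set optimised it on its own) that comes to 93.7 kcal/mol. Between the two sides it gives a 45.0 kcal/mol reaction energy in electronic energy at B3LYP-D3/TZVP in the gas phase (between the molecules of the two sides, each as the data set optimised it on its own). For the way back it gives a reverse barrier of 48.7 kcal/mol in electronic energy at B3LYP-D3/TZVP in the gas phase (above the product as the data set optimised it on its own).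

That leaves the reckoning, item by item. On the barrier: the blind forecast of 75.0 kcal/mol for the barrier in electronic energy at B3LYP-D3/TZVP in the gas phase (above the separate reactants, each as the data set optimised it on its own) was 18.7 kcal/mol too low. On the place of the saddle point between the two sides: the blind forecast that the transition state would be late does not hold: the saddle point is central. On the new carbon-carbon bond: the blind forecast of 1.90 Å for C8-C6 at the transition state was 0.03 Å too long, which counts as a hit. On the carbon-oxygen bond that is given up: the forecast of 2.00 Å for C8-O3 was 0.18 Å too long.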